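`COC(=O)[N:9]=[N+:3]=[N-:8].COC[C:7](C)=[CH2:1]`

The labels N9, N3, N8, C1 and C7 mark the atoms at which bonds are made or broken in `COC(=O)[N:9]=[N+:3]=[N-:8].COC[C:7](C)=[CH2:1]>>COC[C@:7]1(C)[N:8]=[N:3][N:9](C(=O)OC)[CH2:1]1`. One molecule is an azide, an unbranched chain of three nitrogens: N9 carries a methyl ester group through its carbonyl carbon, N3 in the middle bears the formal positive charge, and N8 at the end bears the formal negative charge. The other molecule is an alkene whose double bond C1-C7 joins a methylene end, C1, to C7, which bears a methyl group and a methoxymethyl group. The bond N9-C1 forms between the ester-bearing nitrogen and the methylene carbon, and N8-C7 forms between the terminal nitrogen and the substituted carbon. C1-C7 drops to a single bond, and N9-N3 drops to a single bond. The product has a new five-membered ring of three nitrogens and two carbons. The formal charges on N3 and N8 are gone, the ring's one double bond lies between these two atoms, and C7 is now a stereocentre, drawn as a single configuration.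
Of this reaction's class 35 reactions are computed by us and summarised on a card (the numbers of one class's reactions, counted together); each is, as drawn, a 1,3-dipolar cycloaddition of an azide to an alkene; these reactions all pair an azide with 1,1-dicyanoethene or a 1,1-disubstituted alkene; where a reaction has more than one path, the card counts the one that bonds the substituted carbon of the alkene to the terminal nitrogen of the azide. A barrier counts from the separated molecules; all energies are electronic, at ωB97M-V/def2-TZVP//B3LYP-D3(BJ)/def2-SVP in the gas phase. The card's barriers: median 17.1 kcal/mol; eight in ten from 15.1 kcal/mol to 22.0 kcal/mol. The card checks itself: one member is left out and estimated by the median of the rest, and so each in turn; the mean miss is 2.6 kcal/mol, and for 51% of the members the estimate comes within two kcal/mol. Made without this reaction, the estimate is 16.9 kcal/mol. The calculation on this reaction itself puts the barrier at 22.1 kcal/mol. Among the card's barriers this one lies at the upper edge of the span that holds eight of ten, within 0.1 kcal/mol of that end. The estimate is 5.2 kcal/mol too low; this miss is larger than the card's mean error, 2.6 kcal/mol. At the saddle point, N9-C1 spans 1.92 Å to 2.16 Å over the card's middle eight tenths, is estimated at 2.04 Å and calculated at 2.18 Å; N8-C7 spans 2.17 Å to 2.38 Å over the card's middle eight tenths, is estimated at 2.27 Å and calculated at 2.17 Å. The estimate makes N8-C7 the longer of the two forming bonds; in the calculation they are equally long to within 0.03 Å.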